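Given `c1ccc([N+:6](=[CH2:2])[O-:3])cc1.C1C[CH:8]=[CH:7]1>>c1ccc([N:6]2[CH2:2][C@H:7]3CC[C@H:8]3[O:3]2)cc1`, with the new bonds C2-C7 and O3-C8 to be made and the double bonds C2-N6 and C7-C8 to drop to single bonds, where does the barrier of this step stand in its class?

The step drawn here, read from left to right, is a 1,3-dipolar cycloaddition of a nitrone to an alkene.

The nitrone is `[CH2:2]=[N+:6]([O-:3])c1ccccc1`: N6 bears a phenyl ring and a formal positive charge, C2 is its methylene end, and O3 carries the formal negative charge. The alkene is `[CH:8]1=[CH:7]CC1`, a four-membered carbon ring with two methylene groups, in which C7 and C8 each carry one hydrogen. At the saddle point the reacting atoms form a ring of five atoms, endo, with the rest of the ring that holds C7 and C8 on the side of N6. The product is `c1ccc([N:6]2[CH2:2][C@H:7]3CC[C@H:8]3[O:3]2)cc1`, in which N6, C2, C7, C8 and O3 make up a five-membered ring that shares C7 and C8 with the four-membered ring. Both formal charges are gone in the product, and C7 and C8 are stereocentres as drawn, each with its hydrogen.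

Barriers are told in electronic energy, at B3LYP-D3(BJ)/def2-SVP; barriers are heights above the separated molecules; the geometries are those optimised in the gas phase, and a solvent model enters by single-point energies on them. This step's barrier stands at 3.7 kcal/mol in the gas phase and at 5.7 kcal/mol in a conductor-like polarizable continuum model of acetonitrile; the shift with the change of medium is +2.0 kcal/mol. Looking at all 489 counted steps of this class, the shift of the barrier has +3.0 kcal/mol as its median and +1.6 kcal/mol to +4.4 kcal/mol as the span of eight in ten; this step, itself counted, lies within that span. Should a further step of the class come up, the barrier in the gas phase plus 3.0 kcal/mol serves as the estimate of the one in the conductor-like model of acetonitrile, in most cases within 1.4 kcal/mol, the farthest that the span runs from its median; the margin is on the shift alone, not on how true the continuum model is. Worked through for this step, 3.7 kcal/mol plus 3.0 kcal/mol equals 6.7 kcal/mol; the calculation in the conductor-like model of acetonitrile gives 5.7 kcal/mol; the gap, 1.0 kcal/mol, lies inside the margin; with nothing added the gap would be 2.0 kcal/mol.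

How often such an estimate holds was counted on some computed cases of the class; for further cases it may hold less often.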